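The forecaster could see two drawn reactants, one drawn product and the list of bonds that change; it could see no energy, no length and no bond order. The reactants are the ketone `C#C[C:7](C)=[O:1]` and the ynol `C#[C:9][OH:8]`, and the product is `C#C[C:7](C)([O:1][C:9]#C)[OH:8]`. In the ketone, C7 carries a methyl group, an ethynyl group and the doubly bonded oxygen O1. In the ynol, the hydroxyl oxygen O8 sits on the alkyne carbon C9. Set side by side, the drawings show that C7-O8 forms, that O1-C9 forms and that O8-C9 breaks, while C7-O1 drops to a single bond. The reacting atoms C7, O1, C9 and O8 form a ring of four atoms at the transition state.

The forecaster reasoned that a ring this small aligns the orbitals poorly, so that the barrier should be high. It reasoned that an alkyne carbon resists bending and resists being shared between two oxygens, and that this should add to the cost. The forecaster thought that the ethynyl group next to C7 would make that carbon somewhat more electrophilic. It thought that the lone pair of O8 would be delocalised toward the triple bond, which should leave the oxygen a moderate nucleophile. For the geometry, the forecaster expected both forming bonds to be partly made but still long. It reasoned that the carbonyl carbon pyramidalises readily, so that C7-O8 should be the shorter of the two new contacts and O1-C9 should be somewhat longer. The forecaster judged that the product would be neither much more nor much less stable than the reactants, so that the transition state should be central.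

The RGD1 data set reports no path followed from this saddle point at a DFT level; it assigned the saddle point to this reaction with a trained classifier. The saddle point and the energies are the set's: electronic energies at B3LYP-D3/TZVP in the gas phase, each side as the set optimised it, each molecule on its own. Ours, at B3LYP-D3(BJ)/def2-SVP on the set's geometries, are the bond orders (Wiberg, IAO basis) and the IAO charges.

The geometry of the four-membered ring comes before the energies. At carbon C7, the optimised saddle point has a C7-O8 distance of 1.73 Å at the transition state. The forecast of 1.90 Å for C7-O8 was 0.17 Å too long. The second new contact joins the former carbonyl oxygen to the alkyne carbon, and the calculation finds an O1-C9 distance of 1.50 Å. On this bond, the forecast of 2.00 Å for O1-C9 was 0.50 Å too long. The guess that C7-O8 would be the shorter of the two new contacts did not hold. On the two oxygen neighbours of the alkyne carbon: O1-C9 at the transition state, 1.50 Å, and O8-C9, 1.53 Å, are about the same. Bond orders describe the same ring, with a C7-O8 bond order of 0.55 at the transition state, an O1-C9 bond order of 0.76 and an O8-C9 bond order of 0.71. The former carbonyl bond shows a C7-O1 bond order of 1.06.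

The energies come next. The two sides differ by a reaction energy of -5.5 kcal/mol. The back reaction has a reverse barrier above the product that comes to 67.1 kcal/mol. In the forward direction the computed climb is a barrier of 61.6 kcal/mol above the separate reactants. The blind forecast of 50.0 kcal/mol for the barrier was 11.6 kcal/mol too low.

What remains is the position of the saddle point between the two sides. As shares of each bond's change, C7-O8 stands at 54% of its change in bond order at the transition state, O1-C9 stands at 66% of its change in bond order, and O8-C9 stands at 39% of its change in bond order. On average the three forming and breaking bonds stand at 53% of their change in bond order. As to where that places the structure, the blind forecast that the transition state would be central holds: the transition state is central.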